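The forecaster could see the two drawn structures, the list of bonds that change, the method and the medium. It could see no energy, no distance and no bond order. What it had to work from was the starting ether `C/[CH:4]=[CH:6]\[CH2:9][O:8]/[CH:7]=[CH:2]/C1CCC1` and the aldehyde `C[C@H:4]([CH:6]=[CH2:9])[C@H:2](C1CCC1)[CH:7]=[O:8]`.

The drawings themselves say a good deal. O8 links the methylene carbon C9 to the vinyl carbon C7. On the allyl side the chain runs from C9 through C6 to C4, and C4 carries a methyl group. On the vinyl side C7 is double-bonded to C2, and C2 carries a cyclobutyl ring of four carbons. To reach the aldehyde, C2-C4 forms and O8-C9 breaks. In the drawn structures C7-O8 rises to a double bond and so does C9-C6, while C2-C7 drops to a single bond and C6-C4 does likewise. The reacting atoms C4, C6, C9, O8, C7 and C2 close a ring of six atoms at the transition state, and the path treated here is the boat.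

The forecaster reasoned that substituents on both ends of the new bond should push the barrier up from that of an unsubstituted ether. It expected the boat arrangement to cost something further, since the forecaster thought overlap would be poorer there. For the geometry, the forecaster assumed that the two changing bonds would be about equally far along. It expected the carbon-oxygen bond to be clearly stretched, and it thought the new carbon-carbon contact would be somewhat long because both of its ends are substituted. On the position of the saddle point, the forecaster argued that the stretching of the breaking bond should keep the transition state central.

Now to the optimised saddle point, which has a single imaginary frequency of 356i cm-1. The new carbon-carbon contact comes first, and the structure shows a C2-C4 distance of 2.52 Å at the transition state. On this distance, the forecast of 2.28 Å for C2-C4 was 0.24 Å too short. For scale, the finished bond has a C2-C4 distance of 1.56 Å at the product end of the path.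

The ether bond starts from an O8-C9 distance of 1.42 Å at the reactant end of the path. At the top of the path the calculation finds an O8-C9 distance of 2.05 Å at the transition state. The forecast of 1.92 Å for O8-C9 was 0.13 Å too short, which counts as a hit.

Distances are one measure of how far each bond has come, and bond orders are another. A word on definitions: the bond orders are of Wiberg's kind, in the IAO basis and the charges are IAO charges, at B3LYP-D3(BJ)/def2-SVP. The two bonds that are made and broken show a C2-C4 bond order of 0.25 at the transition state and an O8-C9 bond order of 0.34. Expressed as progress, C2-C4 has covered 26% of the way to its product bond order, whereas O8-C9 has covered 64% of the way to its product bond order. The two bonds are thus less evenly advanced than the forecaster assumed, with the breaking bond ahead of the forming one. The four bonds of the ring that only change their order can be read the same way. On the side of the oxygen there is a C7-O8 bond order of 1.45 and a C2-C7 bond order of 1.47. The allyl side has a C9-C6 bond order of 1.44 and a C6-C4 bond order of 1.51. As for the motion across the saddle point, O8-C9 makes up 62% of the stretching of the two forming and breaking bonds in the imaginary mode. Over the whole route, the path runs in one stage.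

That leaves the question of where the saddle point sits between ether and aldehyde. By the bond orders, on average the two forming and breaking bonds stand at 45% of their change in bond order at the transition state. Concerning its position, the blind forecast that the transition state would be central holds: this is a central transition state.

Last comes the energy, and the convention needs stating once: barriers are counted from the reactant at its lowest located minimum; unless something else is named they are given in free energy (low modes after Grimme, 1 atm), in the gas phase, at PBE0-D3(BJ)/def2-TZVP//B3LYP-D3(BJ)/def2-SVP. The rearrangement to the aldehyde comes with a -14.7 kcal/mol reaction energy in free energy (low modes after Grimme, 1 atm) between the separate, relaxed molecules of the two sides at PBE0-D3(BJ)/def2-TZVP//B3LYP-D3(BJ)/def2-SVP in the gas phase. The climb to the boat saddle point comes out as a 32.3 kcal/mol barrier in free energy (low modes after Grimme, 1 atm) above the reactant at its lowest located minimum at PBE0-D3(BJ)/def2-TZVP//B3LYP-D3(BJ)/def2-SVP in the gas phase. For that height, the blind forecast of 32.5 kcal/mol for the barrier in free energy (low modes after Grimme, 1 atm) above the reactant at its lowest located minimum at PBE0-D3(BJ)/def2-TZVP//B3LYP-D3(BJ)/def2-SVP in the gas phase was 0.2 kcal/mol too high, which counts as a hit.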